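`CC(C)/[N:2]=[CH:8]/[O:5][c:4]1ccccc1`

The reacting nitrogen N2 carries an isopropyl group and is joined by a double bond to C8. C8 bears one hydrogen and the oxygen O5, and O5 is bonded to C4, the ipso carbon of an unsubstituted phenyl ring. The reaction as drawn is `CC(C)/[N:2]=[CH:8]/[O:5][c:4]1ccccc1>>CC(C)[N:2]([CH:8]=[O:5])[c:4]1ccccc1`. The step drawn here, read from left to right, is a Chapman rearrangement. The phenyl ring moves from O5 to N2: C4-N2 forms and C4-O5 breaks. Along the chain between them, O5-C8 rises to a double bond and C8-N2 drops to a single bond.

The forecaster reasoned that N2 would attack C4 as a nucleophile and that O5 would leave as the ring gave back its density. It reasoned that the tie of N2 and O5 to the same carbon C8 would force an awkward angle of attack. The ring should stabilise the developing charge at C4 poorly, since nothing on it would activate it. The forecaster concluded that the step would be costly. Loss of the leaving group should come only after bond formation to the nucleophile, and the forecaster reasoned that C4-N2 would therefore change before C4-O5. The forecaster expected the pull toward the amide to shift the transition state toward the reactant side, but it thought the tie through C8 would keep the transition state central. The forecaster judged an intermediate impossible for an unactivated ring, and it concluded that the path would run in one stage through one transition state.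

The level is B3LYP-D3(BJ)/def2-SVP in the gas phase and the energies are given in electronic energy, unless something else is named; a barrier is counted from the minimum at the reactant end of the path. Throughout, the bond orders are of Wiberg's kind, in the IAO basis and the charges are IAO charges. Looking at C4 and its neighbours N2 and O5, 4% into the stretch of the path in which the bonds change, the electronic energy at B3LYP-D3(BJ)/def2-SVP in the gas phase stands at 20.7 kcal/mol above the minimum at the reactant end of the path; C4-N2 is 2.27 Å long (bond order 0.05), C4-O5 is 1.43 Å long (0.93).

Where does the transition state lie? The transition state comes at 50% of the stretch of the path in which the bonds change. The blind forecast that the transition state would be central holds: the two forming and breaking bonds have made 48% of their change in bond order at the transition state, on average: by that measure (under 40% early, over 60% late) it is central; where it lies on the way, in per cent of the stretch, is another measure.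

How high is the climb to that point? The climb comes out as a barrier of 45.1 kcal/mol in electronic energy above the minimum at the reactant end of the path at ωB97M-V/def2-TZVP//B3LYP-D3(BJ)/def2-SVP in the gas phase. The path's own level gives a barrier of 45.5 kcal/mol in electronic energy above the minimum at the reactant end of the path at B3LYP-D3(BJ)/def2-SVP in the gas phase. The blind forecast of 41.0 kcal/mol for the barrier in electronic energy above the minimum at the reactant end of the path at B3LYP-D3(BJ)/def2-SVP in the gas phase came out 4.5 kcal/mol too low.

For the two bonds at C4, C4-N2 is half changed at 51% of the stretch of the path in which the bonds change, and C4-O5 is half changed at 52% of that stretch. On the sequence of these bonds, the blind forecast that C4-N2 would change before C4-O5 along the path stays open: the calculation does not settle it. As for the shape of the path, the forecast that the path would run in one stage holds: the path has a single stage.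

Back at C4 and its neighbours, 77% into the stretch of the path in which the bonds change, the electronic energy at B3LYP-D3(BJ)/def2-SVP in the gas phase stands at 29.8 kcal/mol above the minimum at the reactant end of the path; C4-N2 is 1.69 Å long (bond order 0.81), C4-O5 is 2.03 Å long (0.17). The point at 77% of that stretch is not the path's end: its energy stands 47.2 kcal/mol above the minimum at the product end of the path. The step has a -17.4 kcal/mol reaction energy in electronic energy between the minima at the two ends of the path at B3LYP-D3(BJ)/def2-SVP in the gas phase.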